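What bonds change in `F[C:1]([CH:9]=[CH2:8])=[CH2:7].O=C1C=C(F)C(=O)[CH:2]=[CH:5]1>>O=C1C=C(F)C(=O)[C@@H:2]2[CH2:8][CH:9]=[C:1](F)[CH2:7][C@H:5]12`, and what barrier does this step carry?

Fluorine sits on C1, an inner carbon of the diene, and C1 is double-bonded to the methylene end C7. The other inner carbon, C9, bears one hydrogen and is double-bonded to the methylene end C8. The second molecule is a fluorinated benzoquinone. Its C2 and C5 each bear one hydrogen, share a ring double bond, and are each joined to a carbonyl carbon. The fluorine of this ring stands on the ring's other double bond, on the carbon next to the carbonyl carbon that C2 is joined to. As drawn, from left to right, this step is a Diels-Alder reaction.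

Two bonds form: C8-C2 and C7-C5. C2-C5 drops to a single bond. In the diene, C8-C9 and C1-C7 each drop to a single bond, and C9-C1 rises to a double bond. The product holds a new six-membered carbon ring, fused to the old ring at C2-C5, with fluorine on C1 of its double bond. C2 and C5 now each carry one hydrogen and three carbons.

Both barriers count from the separated molecules, at B3LYP-D3(BJ)/def2-SVP in the gas phase, with geometries and harmonic frequencies of that level; in this class two molecules meet at the saddle point. Zero-point energy is what a molecule's vibrations keep at absolute zero; a barrier takes in its change from starting point to saddle point. This step's barrier: 7.8 kcal/mol in electronic energy, 9.4 kcal/mol with zero-point energy; the correction is +1.6 kcal/mol. 3,922 steps counted for the class: a median correction of +1.7 kcal/mol, four in five between +1.3 kcal/mol and +2.1 kcal/mol; this step's correction lies inside that range. On a further step of the class add 1.7 kcal/mol to the electronic barrier and keep a margin of 0.4 kcal/mol: that held in at least four of five counted steps. For this step the sum is 9.5 kcal/mol, the computed barrier 9.4 kcal/mol: a gap of 0.1 kcal/mol, inside the margin.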